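Trust nothing that is not drawn. Begin at the reactant end of the path, where the atoms stand as on the left of this scheme: `CC[C:8]#[N+:1][CH2-:9].CC(C)(C)[C:2]#[CH:5]>>CC[C:8]1=[N:1][CH2:9][C:2](C(C)(C)C)=[CH:5]1`. As drawn, from left to right, this step is a 1,3-dipolar cycloaddition of a nitrile ylide to an alkyne.

The nitrile ylide `[CH2-:9][N+:1]#[C:8]CC` carries an ethyl group on C8. C8 is joined by a triple bond to N1, which bears the formal positive charge, and N1 is joined to C9, a methylene end with the formal negative charge. The alkyne `[CH:5]#[C:2]C(C)(C)C` has a tert-butyl group on C2 and one hydrogen on C5, and C5-C2 is drawn as a triple bond.

Now read the right side, `CC[C:8]1=[N:1][CH2:9][C:2](C(C)(C)C)=[CH:5]1`. C8 is bonded to C5 and C9 is bonded to C2, so a five-membered ring closes through C8, N1, C9, C2 and C5. Two bonds form, C8-C5 and C9-C2. C5-C2 and C8-N1 are both drawn double in that ring, with the tert-butyl group still on C2 and the ethyl group still on C8. Those are the drawn facts; everything else has to come from computed structures and energies along the path.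

Energies are given in electronic energy at B3LYP-D3(BJ)/def2-SVP in the gas phase, unless something else is named, and a barrier is counted from the complex of the two partners. Bond orders are Wiberg bond orders in the IAO basis.

How far apart are C8 and C5 at the first point worth checking, and how far C9 and C2? The point at 25% of the stretch of the path in which the bonds change has an electronic energy at B3LYP-D3(BJ)/def2-SVP in the gas phase of 11.3 kcal/mol above the complex of the two partners, with 2.44 Å for C8-C5 (bond order 0.18), 2.73 Å for C9-C2 (0.15). That point carries an energy, but is it the summit? Where does the transition state lie? The transition state is reached at 29% of the stretch of the path in which the bonds change.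

How high does that saddle stand? The calculation gives a barrier in electronic energy above the complex of the two partners at B3LYP-D3(BJ)/def2-SVP in the gas phase that comes to 11.5 kcal/mol. Beside it stands a barrier in electronic energy above the complex of the two partners at ωB97M-V/def2-TZVP//B3LYP-D3(BJ)/def2-SVP in the gas phase that comes to 13.5 kcal/mol.

Does C8-C5 or C9-C2 stand further on at the transition state? At the transition state, C8-C5 and C9-C2 are about equally far along. How much of the change in bond order has been made by then? The two forming bonds have made 18% of their change in bond order at the transition state, on average: by that measure (under 40% early, over 60% late) it is early; where it lies on the way, in per cent of the stretch, is another measure.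

And along the path as a whole, does one of C8-C5 and C9-C2 run ahead of the other, or do they move as a pair? Along the path C8-C5 and C9-C2 change together. At what place on the stretch is each of them half changed? C8-C5 is half changed at 53% of the stretch of the path in which the bonds change, and C9-C2 is half changed at 53% of that stretch.

Look once more at C8 and C5, and at C9 and C2, on the far side of the transition state: how short have those contacts become? The point at 74% of the stretch of the path in which the bonds change has an electronic energy at B3LYP-D3(BJ)/def2-SVP in the gas phase of 24.8 kcal/mol below the complex of the two partners, with 1.89 Å for C8-C5 (bond order 0.82), 1.99 Å for C9-C2 (0.78). At 74% of that stretch the path is not yet at its end: the energy there lies 64.3 kcal/mol above the minimum at the product end of the path. The step as a whole comes with a -89.1 kcal/mol reaction energy in electronic energy between the minima at the two ends of the path at B3LYP-D3(BJ)/def2-SVP in the gas phase.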